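`O=c1o[cH:6][cH:7][cH:1][cH:4]1.CO[CH:2]=[CH2:3]>>CO[C@H:2]1[C@@H:4]2C(=O)O[C@@H:6]([CH:7]=[CH:1]2)[CH2:3]1`

`O=c1o[cH:6][cH:7][cH:1][cH:4]1.Cc1ccc([CH:2]=[CH2:3])cc1>>Cc1ccc([C@H:2]2[C@@H:4]3C(=O)O[C@@H:6]([CH:7]=[CH:1]3)[CH2:3]2)cc1`

The pair shown is made of two reactions of a single class: from left to right as drawn, a Diels-Alder reaction of a 2-pyrone with an alkene each time.

The single change between the two structures is the group on C2: a methoxy group in the methoxy member, a 4-methylphenyl group in the 4-methylphenyl member. On the left-hand side of each reaction stand two molecules. One is the same pyrone in both members, a six-membered ring of one oxygen and five carbons, with the carbonyl carbon between the ring oxygen and C4, and the chain C4, C1, C7, C6 closing the ring at that oxygen. The other is an alkene, with C2 double-bonded to the methylene end C3. On the right-hand side stands one bicyclic molecule with C4 and C6 as bridgeheads, joined by three bridges of two atoms each: the ester unit, C1 and C7, and C2 and C3. Two new bonds form, C4-C2 and C6-C3. C2-C3 drops to a single bond, as do C4-C1 and C7-C6, and C1-C7 rises to a double bond. The changed group stands directly on C2, an atom whose bonds change: on the left-hand side on a carbon of the double bond, on the right-hand side on a ring carbon bonded to C4 and C3. In the methoxy member, oxygen is the atom attached to C2, and the methyl stands further off on that oxygen. In the 4-methylphenyl member, a benzene ring carbon is attached to C2, and the methyl stands further off, at the opposite position of that ring.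

Right-hand side less left-hand side, taken between the separate, relaxed molecules of the two sides: that is either member's reaction energy; in the solvent model no structure is relaxed again: reactants and products stand as optimised in the gas phase; the reaction energies compared are electronic ones, from the single level B3LYP-D3(BJ)/def2-SVP; a difference of 1.0 kcal/mol or less is too close to call; above that, the lower reaction energy is the more negative or less positive one.

In the gas phase the methoxy member shows a reaction energy of -22.2 kcal/mol, the 4-methylphenyl member one of -23.3 kcal/mol; the difference comes to 1.1 kcal/mol, and the lower value belongs to the 4-methylphenyl member.

In a conductor-like polarizable continuum model of acetonitrile, -21.5 kcal/mol is computed as the reaction energy of the methoxy member, -22.3 kcal/mol as that of the 4-methylphenyl member, 0.8 kcal/mol from each other: no lower member is named.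

The difference, the 4-methylphenyl member's reaction energy less the methoxy member's, is itself a reaction energy: that of a formal exchange, the 4-methylphenyl member's reaction run forwards and the methoxy member's run backwards.

Putting the conductor-like model of acetonitrile in place of the gas phase shifts the methoxy member's reaction energy by +0.7 kcal/mol and the 4-methylphenyl member's by +1.0 kcal/mol; that takes the difference from -1.1 kcal/mol to -0.8 kcal/mol: a change of 0.3 kcal/mol.

In this class, where 178 pairs of 125 reactions are counted, one reaction energy shifts by 1.0 kcal/mol and a pair's difference by 0.4 kcal/mol (median sizes); in eight pairs out of ten the difference changes by 0.8 kcal/mol at most; for the 124 pairs that can be ranked in the gas phase, the ranking in the conductor-like model of acetonitrile is the same in 115, reversed in none and too close to call in 9; that count includes this pair.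

On a further pair from this class, the difference in the gas phase is kept as the estimate in the conductor-like model of acetonitrile, with 0.8 kcal/mol either way covering eight cases out of ten; the lower member stays the lower in 115 of 124 pairs that can be ranked; for a single reaction energy the median shift is 1.0 kcal/mol, two times the difference's 0.4 kcal/mol or more; the accuracy of the continuum model is not what these counts test.

This pair's own difference changes by 0.3 kcal/mol between the two settings, within the rule's 0.8 kcal/mol; the 4-methylphenyl member lies lower in the gas phase, while in the conductor-like model of acetonitrile no lower member can be named.

How often such an estimate holds was counted on some computed cases of the class; for further cases it may hold less often.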